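The reactant `[H]/[N:6]=[C:5](\O)[C:9](=C)[C:8](N)=O` gathers three groups around one carbon. C9 bears a terminal methylene group through a double bond, the amide carbon C8 with its amino group and carbonyl oxygen, and the carbon C5. C5 in turn holds a hydroxyl group and is doubly bonded to N6, which bears one hydrogen. In the product `C=[C:9]=[C:5](O)[NH:6][C:8](N)=O` the amide carbon is attached to nitrogen, and C9 is doubly bonded to both of its carbon neighbours.

Setting the two drawings side by side gives the list of changes. C8-N6 forms. C8-C9 breaks. C5-C9 rises to a double bond, and C5-N6 drops to a single bond. The four atoms C8, C9, C5 and N6 make up a ring of four atoms at the transition state, with C8 held by both partial bonds.

What would one expect from the drawings alone? The forecaster reasoned that the lone pair on N6 attacks the carbonyl carbon C8 as a nucleophile. It reasoned that the hydroxyl group on C5 would help the carbon-carbon bond to give way by pushing electron density toward C9. The forecaster expected the nitrogen-carbon contact to be the shorter of the two partial bonds, since the forecaster thought a nitrogen-carbon bond shorter in the product than the carbon-carbon bond that it replaces. It also expected the nitrogen-carbon bond to be further along in bond order, because nucleophilic attack by nitrogen was thought to run ahead in such a shift. On the energy, the forecaster argued that a four-membered arrangement and an allene product that it judged less well stabilised should make the barrier costly.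

The geometry of the saddle point comes next. The calculation gives 1.61 Å for C8-N6 and 2.03 Å for C8-C9 at the transition state. For the forming bond, the forecast of 1.92 Å for C8-N6 came out 0.31 Å too long. For the breaking bond, the forecast of 2.08 Å for C8-C9 came out 0.05 Å too long, which counts as a hit.

Lengths of two different kinds of bond say nothing direct about how far each has come, and for that the bond orders are needed. A word on definitions: bond orders are Wiberg bond orders in the IAO basis and charges are IAO charges, at B3LYP-D3(BJ)/def2-SVP on the data set's geometries. The calculation finds C8-N6 with a bond order of 0.69 at the transition state and C8-C9 with a bond order of 0.44. Expressed as shares of the whole change, C8-N6 has made 63% of its change in bond order, and C8-C9 has made 55% of its change in bond order. On the comparison of the two: the blind forecast that C8-N6 would be further along than C8-C9 at the transition state has the numbers leaning in its favour: they put C8-N6 ahead, though not by enough on every measure for a firm call. The two bonds of the backbone can be asked about as well, and here the calculation gives C5-C9 with a bond order of 1.15 at the transition state and C5-N6 with a bond order of 1.50. As to where the transition state stands between the two sides, the two forming and breaking bonds have made 59% of their change in bond order on average, and the saddle point is central.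

How is charge spread over the ring? The calculation puts C8 with a charge of 0.48 e at the transition state, N6 with a charge of -0.29 e and C9 with a charge of -0.27 e.

Only now the energies, and with them a convention: unless something else is named, an energy here is an electronic energy at B3LYP-D3/TZVP in the gas phase, and a barrier is counted from the reactant as the data set optimised it on its own. The energies are the RGD1 data set's own, at B3LYP-D3/TZVP; the set assigned the saddle point to this reaction with a trained classifier and reports no path followed from it at a DFT level; bond orders and charges are ours, at B3LYP-D3(BJ)/def2-SVP on the data set's geometries. For the forward direction the calculation gives a barrier of 66.0 kcal/mol in electronic energy at B3LYP-D3/TZVP in the gas phase (above the reactant as the data set optimised it on its own). Against that number, the blind forecast of 36.0 kcal/mol for the barrier in electronic energy at B3LYP-D3/TZVP in the gas phase (above the reactant as the data set optimised it on its own) came out 30.0 kcal/mol too low. The two sides compare through a reaction energy of 22.2 kcal/mol in electronic energy at B3LYP-D3/TZVP in the gas phase (between the molecules of the two sides, each as the data set optimised it on its own). For the way back, the calculation gives a reverse barrier of 43.7 kcal/mol in electronic energy at B3LYP-D3/TZVP in the gas phase (above the product as the data set optimised it on its own).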